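Which bonds change when these two molecules meet, and how high is the barrier for that step?

Let us start from the drawing: `N#C[C:1]#[N+:7][O-:2].CC(C)/[CH:9]=[CH:6]/[N+](=O)[O-]>>CC(C)[C@H:9]1[O:2][N:7]=[C:1](C#N)[C@@H:6]1[N+](=O)[O-]`.

Take the left partner first. A cyano group stands on C1, C1 is joined by a triple bond to N7, and N7 carries O2. N7 bears a formal positive charge and O2 a formal negative one, so the unit of C1, N7 and O2 is a nitrile oxide. The right partner is an alkene with its double bond between C6 and C9. C6 bears a nitro group and one hydrogen, and C9 bears an isopropyl group and one hydrogen. So three groups stand on the reacting atoms: the cyano group on C1, the nitro group on C6 and the isopropyl group on C9. N7 and O2 carry no further group.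

Now read the right-hand side. The product holds a five-membered ring, and going round it one meets C9, O2, N7, C1 and C6, and then C9 again. Every group has stayed on its atom. Each end of the three-atom unit has gained a carbon of the alkene: C1-C6 forms and O2-C9 forms, in the same step. The drawing also tells us the orientation: the oxygen end goes to the carbon with the isopropyl group, and the carbon end goes to the carbon with the nitro group. C1-N7 drops to a double bond, and C6-C9 drops to a single bond. N7-O2 is drawn as a single bond on both sides. The formal charges on N7 and O2 are gone in the ring, while the nitro group keeps its own as drawn. C6 and C9 are drawn as two stereocentres with defined configuration.

Count the atoms that take part: three from one partner and two from the other. At the transition state these reacting atoms form a ring of five atoms. What remains is the height of the barrier.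

Each number in a solvent rests on single points at the gas-phase geometries, in electronic energy at B3LYP-D3(BJ)/def2-SVP, and is set against the gas phase; the barrier is counted from the complex of the two partners; up to 0.5 kcal/mol counts as about the same. For this ring closure the calculation finds a barrier of 16.7 kcal/mol in the gas phase. In acetonitrile the conductor-like model lowers the barrier by 0.4 kcal/mol and SMD lowers it by 0.5 kcal/mol: both count as about the same as in the gas phase. In toluene the conductor-like model lowers the barrier by 0.2 kcal/mol and SMD raises it by 0.5 kcal/mol: both count as about the same as in the gas phase. Between the two solvents in the conductor-like model the barrier differs by 0.2 kcal/mol, which counts as about the same. Charges are IAO charges. The labelled atoms are C1, N7 and O2 of the nitrile oxide and C6 and C9 of the alkene: C1-C6 and O2-C9 form, C1-N7 drops to a double bond and C6-C9 drops to a single bond. Signs aside, the labelled atoms bear 0.15 e less charge at the transition state than at the reactant end of the path. Take 100 steps computed alike whose labelled atoms bear over 0.10 e less charge, signs aside, at the transition state: acetonitrile in the conductor-like model lowers the barrier in 31 of them, leaves it about the same in 35 and raises it in 34; this step is among the 35 with about the same barrier; in SMD acetonitrile leaves this step's barrier about the same.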